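Given the drawn reaction `[OH:9][C@](c1c(C)c(c(C#N)cc1)C(F)(F)F)(c1cocn1)C(F)(F)F.O=[C:5]([n+:3]1ccc(N(C)C)cc1)C.CC(=O)[O-:1]>>n1c([C@](C(F)(F)F)([O:9][C:5](=O)C)c2ccc(c(c2C)C(F)(F)F)C#N)coc1.CC(=O)[OH:1].CN(C)c1cc[n:3]cc1`, what is the barrier, and how long are O9-C5 and C5-N3 in the transition state?

The substrate `FC(c1c(ccc([C@@](C(F)(F)F)([OH:9])c2cocn2)c1C)C#N)(F)F` carries O9 as a hydroxyl oxygen on a carbon that also bears a trifluoromethyl group, an oxazole ring and an aryl ring. That aryl ring has a methyl group, a second trifluoromethyl group and a cyano group. In the acetyl dimethylaminopyridinium `CN(c1cc[n+:3]([C:5](=O)C)cc1)C` the carbonyl carbon C5 is bonded to the ring nitrogen N3, which bears the formal positive charge. The acetate `O=C(C)[O-:1]` bears the formal negative charge on O1. Comparing the two sides of the drawing, O9-C5 and H9-O1 form, while C5-N3 and O9-H9 break. In kind, the step is an acyl transfer from an acyl pyridinium ion to an alcohol, with a carboxylate taking the proton.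

The forecaster was given the structures, the bonds that change, the method and what was asked, and no number. The forecaster reasoned that in the gas phase acetate would sit tightly against the cation. It argued that the step must draw negative charge away from the cation onto O9, and that this should give a barrier despite the reactive acylating agent. It thought the trifluoromethyl group would help the proton over to acetate but would make O9 a weaker nucleophile. The forecaster judged that the groups on the carbon bearing O9 would obstruct the approach to C5. It expected the aryl ring to reduce the donor ability of O9 further. It concluded that the barrier should lie above that of a simple tertiary alcohol. The forecaster thought the aminopyridine a good neutral leaving group, so C5-N3 should be considerably stretched at the transition state. It reasoned that the weak nucleophile would keep O9-C5 well above a normal single bond. It expected the two partial bonds to be similar, with O9-C5 slightly longer.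

Structures and energies come from OrbMol v2, a neural network potential. The potential approximates ωB97M-V with def2-TZVPD. Each electronic energy holds a correction from a small network trained on like steps at the potential's target DFT level. Values are gas-phase electronic energy, measured from the reactant-side minimum; at the reactant end the molecules lie together as a single complex.

The computation yields a barrier of 14.2 kcal/mol. The blind forecast of 21.0 kcal/mol for the barrier turned out 6.8 kcal/mol too high. The step as a whole comes with a reaction energy of -12.2 kcal/mol from the first minimum to the last, the products lying together as one complex. A single conformer and arrangement of the partners was followed, and a lower one is not ruled out.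

The proton comes next. The hydroxyl group of the substrate has O9-H9 measuring 1.02 Å at the start of the path. The two bonds to H9 show O9-H9 at 1.70 Å at the saddle point and an H9-O1 distance of 1.00 Å at the saddle point. The acid formed has H9-O1 at 1.01 Å at the path's end.

The bond orders are Wiberg's, from GFN2-xTB. For the proton the optimised structure carries O9-H9 with a bond order of 0.07 at the saddle point and H9-O1 with a bond order of 0.77. Around C5 it carries O9-C5 with a bond order of 0.51 and C5-N3 with a bond order of 0.72.

The ester bond of the product shows O9-C5 measuring 1.36 Å at the product end, set against an O9-C5 distance of 1.76 Å at the saddle. The forecast of 1.75 Å for O9-C5 ended up 0.01 Å too short. The acetyl dimethylaminopyridinium has C5-N3 measuring 1.46 Å at the path's start, and the bond that breaks measures a C5-N3 distance of 1.60 Å in the transition state. The forecast of 1.70 Å for C5-N3 was 0.10 Å too long. Zero-point energy is missing from the electronic energies, and a hydrogen moves in this step. The drawing leaves out a hydrogen bond from the former H9 to N3, present at the end. At the end of this path the pyridine has left the carbon; a shallow tetrahedral adduct on the way is not ruled out at the reference level.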